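`N#Cc1cccc([N:3]=[N+:1]=[N-:9])c1.C[C:2]#[CH:4]>>C[c:2]1[n:3](-c2cccc(C#N)c2)[n:1][n:9][cH:4]1`

`COc1ccc([N:3]=[N+:1]=[N-:9])cc1.C[C:2]#[CH:4]>>COc1ccc(-[n:3]2[n:1][n:9][cH:4][c:2]2C)cc1`

One class holds both reactions shown: taken from left to right as drawn, either one is a 1,3-dipolar cycloaddition of an azide to an alkyne.

Both reactions start from the same alkyne, propyne, and both use the same azide chain of N3, N1 and N9; C2 of the alkyne carries the methyl group and C4 the hydrogen. In the 3-cyanophenyl member and in the 4-methoxyphenyl member alike, the left-hand side is two separate molecules, an aryl azide and propyne, and the right-hand side is one molecule, a triazole ring of five atoms with the aryl group on N3 and the methyl group on the neighbouring C2. Two bonds form: N3-C2 and N9-C4. Nothing is cut: N3-N1, N1-N9 and C2-C4 remain as ring bonds, while the open azide chain and the carbon-carbon triple bond of the left-hand side are gone. The one change from member to member is the group on N3, 3-cyanophenyl in one and 4-methoxyphenyl in the other. On both sides that aryl ring sits directly on N3, an atom whose bonds change. The cyano group stands further off, on the ring position meta to the carbon bonded to N3; the methoxy group stands further off as well, para to that carbon.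

The reaction energies compared are electronic ones, from the single level B3LYP-D3(BJ)/def2-SVP; reactants and products keep their gas-phase structures, and the solvent model is applied to these in a single-point calculation; either member's reaction energy is a difference between the separate, relaxed molecules of the two sides: right-hand side less left-hand side; lower means more negative or less positive, and a lower member is named only where the two differ by more than 1.0 kcal/mol.

The 3-cyanophenyl member's reaction energy in the gas phase amounts to -69.4 kcal/mol, the 4-methoxyphenyl member's to -70.2 kcal/mol; with a difference of 0.8 kcal/mol no lower member is named.

In a conductor-like polarizable continuum model of toluene, -70.1 kcal/mol is computed as the reaction energy of the 3-cyanophenyl member, -71.3 kcal/mol as that of the 4-methoxyphenyl member: the 4-methoxyphenyl member is lower in reaction energy by 1.2 kcal/mol.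

On paper, the 4-methoxyphenyl member's reaction forwards and the 3-cyanophenyl member's backwards add up to an exchange, whose energy is the 4-methoxyphenyl member's reaction energy less the 3-cyanophenyl member's.

From the gas phase to the conductor-like model of toluene, -0.7 kcal/mol is the shift of the 3-cyanophenyl member's reaction energy and -1.1 kcal/mol that of the 4-methoxyphenyl member's: the difference goes from -0.8 kcal/mol to -1.2 kcal/mol, a change of 0.4 kcal/mol.

For 420 pairs from 327 reactions of the class, the median sizes are 0.6 kcal/mol for the shift of a reaction energy and 0.2 kcal/mol for the change of a difference; in eight pairs out of ten the change stays at 0.6 kcal/mol or less; a lower member can be named in the gas phase in 264 pairs: in the conductor-like model of toluene the same member is lower in 237, the other in none, and the call is too close in 27; this pair was itself counted.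

Given a further pair from this class, no correction is applied: the difference in the gas phase is taken over in the conductor-like model of toluene, and eight times out of ten that misses by 0.6 kcal/mol or less; of the 264 ranked pairs the ranking survives in 237; single reaction energies are shifted at least twice as much, 0.6 kcal/mol against 0.2 kcal/mol in the median; the 0.6 kcal/mol reflects how the differences scatter, not how accurate the continuum model is.

This pair: a change of 0.4 kcal/mol in the difference, within the 0.6 kcal/mol that covers eight pairs in ten; no ranking can be given in the gas phase; in the conductor-like model of toluene the 4-methoxyphenyl member is the lower.

How often such an estimate holds was counted on some computed cases of the class; for further cases it may hold less often.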